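I start with what the forecaster could see. It had the drawn structures, the list of changing bonds, the level and the medium. It had no number from the calculation. I put myself in the same seat.

The reactant is `O=[C:8](O)[N+:4]([C:3](=[CH2:6])[CH2-:9])=[CH2:2]`. N4 carries a formal positive charge and C9 a formal negative one. N4 is bonded to C2, C3 and C8. C8 is the carbon of the carboxyl group. C3 sits between N4 and C9, and it also holds the methylene C6. The product is `O=[C:8](O)[CH2:9][C:3](=[CH2:6])[N:4]=[CH2:2]`. There the carboxyl carbon hangs on C9, and no formal charges remain. So the job is plain: C9-C8 forms and C8-N4 breaks. The carboxyl group moves from nitrogen to carbon, across C3.

Now the forecaster's line of thought. The forecaster reasoned that a carbanion beside a cationic nitrogen should be very high in energy in the gas phase. It reasoned that the neutral product would lie much lower. The forecaster judged C9 to be a strong nucleophile, and it thought that C8 would be strongly electrophilic through its link to the charged nitrogen. The forecaster pictured the departing neutral imine nitrogen as an excellent leaving group. From all this it expected a low barrier and an early transition state. It expected the bending of C8 over toward C9 in a four-centre arrangement to keep the barrier from vanishing. For the geometry, the forecaster expected the old bond to nitrogen to be stretched only partway, and it expected the new contact to carbon to be still long.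

I go to the geometry of the saddle point. I begin with the new bond, for which the optimised structure has C9-C8 at 2.20 Å at the transition state. On that distance, the forecast of 2.25 Å for C9-C8 was 0.05 Å too long, which counts as a hit. For scale I note C9-C8 at 1.52 Å at the product end of the path.

Then the old bond. The minimum I leave from has C8-N4 at 1.41 Å at the reactant end of the path. At the top I find C8-N4 at 1.53 Å at the transition state. The forecast of 1.80 Å for C8-N4 was 0.27 Å too long.

How far have the bonds come? One convention is needed: by bond order is meant the Wiberg bond order in the IAO basis, by charge the IAO charge, at B3LYP-D3(BJ)/def2-SVP. By that count, C9-C8 stands at 33% of its change in bond order at the transition state, and C8-N4 stands at 23% of its change in bond order. As a mean, the two forming and breaking bonds have made 28% of their change in bond order on average. I also note that along the path the bonds change in one stage. As to where the saddle point lies: the blind forecast that the transition state would be early holds: the saddle point is early.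

Now the energies. The convention is this: what follows is electronic energy at ωB97M-V/def2-TZVP on geometries from B3LYP-D3(BJ)/def2-SVP in the gas phase wherever nothing else is named, with each barrier counted from the minimum at the reactant end of the path. The whole step comes with a reaction energy of -63.6 kcal/mol in electronic energy between the minima at the two ends of the path at ωB97M-V/def2-TZVP//B3LYP-D3(BJ)/def2-SVP in the gas phase. How high is the climb? On the geometry's own level I get a barrier of 12.3 kcal/mol in electronic energy above the minimum at the reactant end of the path at B3LYP-D3(BJ)/def2-SVP in the gas phase. A second functional yields a barrier of 8.8 kcal/mol in electronic energy above the minimum at the reactant end of the path at M06-2X/def2-TZVP//B3LYP-D3(BJ)/def2-SVP in the gas phase. The one I count by gives a barrier of 6.8 kcal/mol in electronic energy above the minimum at the reactant end of the path at ωB97M-V/def2-TZVP//B3LYP-D3(BJ)/def2-SVP in the gas phase. For this height, the blind forecast of 12.0 kcal/mol for the barrier in electronic energy above the minimum at the reactant end of the path at ωB97M-V/def2-TZVP//B3LYP-D3(BJ)/def2-SVP in the gas phase was 5.2 kcal/mol too high.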